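`[H]/N=[CH:7]\[C:4](=N\[H])[C:6](O)=[O:9]`

Two bonds carry the change: C7-O9 forms and C4-C7 breaks. In the reactant `[H]/N=[CH:7]\[C:4](=N\[H])[C:6](O)=[O:9]` the imine carbon C7 is attached to C4, and C4 bears the carboxylic acid carbon C6, whose carbonyl oxygen is O9. In the product `[H]/N=[CH:7]\[O:9][C:6](O)=[C:4]=N` C7 is attached to O9. The aldimine group has moved from carbon to oxygen within one molecule.

What happens to the two bonds that link the old and the new point of attachment? C6-O9 drops to a single bond, and C6-C4 rises to a double bond. C4 then holds two double bonds, one to C6 and one to its nitrogen.

Which atoms take part at the saddle point? They are C7, C4, C6 and O9, and at the saddle point these reacting atoms form a ring of four atoms.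

At which level were the structures found? The saddle point and the minima on both sides were optimised at B3LYP-D3(BJ)/def2-SVP in the gas phase; each other level is a single point on those geometries. For everything that comes next, energies are given in electronic energy at B3LYP-D3(BJ)/def2-SVP in the gas phase, unless something else is named, and a barrier is counted from the minimum at the reactant end of the path.

Two questions are open. How high is the barrier of this migration? And how much does the number move when the level is changed while the geometries stay as they are?

The shifts come before the barriers, and the dispersion term opens them. The calculation gives its share directly: at B3LYP-D3(BJ)/def2-SVP, in electronic energy, the D3(BJ) dispersion term moves the barrier, counted from the minimum at the reactant end of the path, by 0.3 kcal/mol, which counts as about the same.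

What does the step to the other level do? According to the calculation, in electronic energy in the gas phase, the change from B3LYP-D3(BJ)/def2-SVP to ωB97M-V/def2-TZVP//B3LYP-D3(BJ)/def2-SVP raises the barrier, counted from the minimum at the reactant end of the path, by 2.8 kcal/mol.

Now the barriers themselves: as the calculation has it, with the saddle point and the minima on both sides kept as optimised at B3LYP-D3(BJ)/def2-SVP, the barrier in electronic energy above the minimum at the reactant end of the path in the gas phase comes to 83.5 kcal/mol at B3LYP-D3(BJ)/def2-SVP, 83.1 kcal/mol at B3LYP/def2-SVP and 86.3 kcal/mol at ωB97M-V/def2-TZVP.

What remains is the energy difference between the two ends of the path. At the geometry's own level the calculation gives a 46.7 kcal/mol reaction energy in electronic energy between the minima at the two ends of the path at B3LYP-D3(BJ)/def2-SVP in the gas phase. With the dispersion term left out it gives a 45.5 kcal/mol reaction energy in electronic energy between the minima at the two ends of the path at B3LYP/def2-SVP//B3LYP-D3(BJ)/def2-SVP in the gas phase. The third level yields a 46.4 kcal/mol reaction energy in electronic energy between the minima at the two ends of the path at ωB97M-V/def2-TZVP//B3LYP-D3(BJ)/def2-SVP in the gas phase.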